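Which bonds have to be made and broken on the way through `C[CH:5]=[C:4]=O.C1C[CH:3]=[CH:1]1>>C[C@H:5]1[C:4](=O)[C@H:1]2CC[C@@H:3]12`? The step drawn here, read from left to right, is a [2+2] cycloaddition of a ketene with an alkene to a cyclobutanone. Two bonds form, as you can read from the labels: C5-C3 and C4-C1. Does anything else change? C5-C4 drops to a single bond, and C1-C3 drops to a single bond. What are the two molecules? On the left you have methylketene, `C[CH:5]=[C:4]=O`, and cyclobutene, `[CH:3]1=[CH:1]CC1`. In the ketene, C4 is the central carbon, double-bonded to oxygen and to C5, and C5 carries a methyl group and one hydrogen. In cyclobutene, C1 and C3 are the two alkene carbons, each with one hydrogen and one ring methylene. And the product, `C[C@H:5]1[C:4](=O)[C@H:1]2CC[C@H:3]21`? Its new four-membered ring runs C5, C4, C1, C3, with C4 as the ketone carbon, and it shares C1-C3 with the original four-membered ring. C5, C1 and C3 are drawn as stereocentres. No structure was relaxed in a solvent model: each such model acts on the gas-phase geometries as they are; barriers are heights above the separated molecules; the level is B3LYP-D3(BJ)/def2-SVP throughout, and the kind of energy is electronic. This step has a barrier of 29.1 kcal/mol in the gas phase and one of 24.6 kcal/mol in a conductor-like polarizable continuum model of acetonitrile, and the shift is -4.5 kcal/mol. With 72 steps of this class counted, a median shift of -3.5 kcal/mol is found, and a span of -5.8 kcal/mol to -1.8 kcal/mol for eight of ten; this step, itself counted, lies within that span. For a further step that belongs to this class, take 3.5 kcal/mol off the value in the gas phase, and the result estimates that step's barrier in the conductor-like model of acetonitrile, the margin being 2.3 kcal/mol (so far does the span reach from its median); no error of a continuum model is in that margin, only the spread of the shift; more than half of the median shift is margin here (2.3 kcal/mol of 3.5 kcal/mol): the direction carries to a further step, the size much less so. Carried out on this step, the rule gives 29.1 kcal/mol less 3.5 kcal/mol, that is 25.6 kcal/mol; in the conductor-like model of acetonitrile the calculation finds 24.6 kcal/mol; the gap, 1.0 kcal/mol, lies inside the margin; the barrier in the gas phase, left as it is, lies 4.5 kcal/mol from the value computed in the conductor-like model of acetonitrile.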